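`F[C:8]([CH:6]=[CH2:2])=[CH2:4].O=C/[CH:9]=[CH:5]/C(F)(F)F>>O=C[C@H:9]1[CH2:2][CH:6]=[C:8](F)[CH2:4][C@@H:5]1C(F)(F)F`

`F[C:8]([CH:6]=[CH2:2])=[CH2:4].CO/[CH:5]=[CH:9]/C=O>>CO[C@@H:5]1[CH2:4][C:8](F)=[CH:6][CH2:2][C@H:9]1C=O`

As drawn, from left to right, either reaction is a Diels-Alder reaction.

The trifluoromethyl member and the methoxy member share the same diene, a four-carbon chain running C4, C8, C6, C2, with double bonds at C8-C4 and C2-C6 and a fluorine on C8. The partner in each is a dienophile built on the double bond C9-C5, and in both a formyl group sits on C9. Both reactions make the same changes to the skeleton. Two bonds form, C2-C9 and C4-C5, and no bond breaks outright. C2-C6, C8-C4 and C9-C5 each drop to a single bond, and C6-C8 rises to a double bond. The one group that changes is the group on C5: a trifluoromethyl group, joined through its carbon, in the trifluoromethyl member, and a methoxy group, joined through its oxygen, in the methoxy member. C5 takes on the new bond C4-C5, so the changed group sits directly on a reacting atom. Each product is a six-membered ring, running C9, C2, C6, C8, C4, C5 and closing at C9, that keeps the fluorine, the formyl group and the group on C5 on the atoms they started on.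

The geometries come from the gas phase for both media; every barrier below is an electronic energy at B3LYP-D3(BJ)/def2-SVP; two barriers that lie 1.0 kcal/mol or less apart count as too close to call; both members' barriers are counted from the separated molecules. The members are compared by their exo transition states, and the endo ones are left out.

For the trifluoromethyl member the barrier in the gas phase is 7.1 kcal/mol, for the methoxy member it is 18.3 kcal/mol, a gap of 11.2 kcal/mol with the trifluoromethyl member as the lower.

The trifluoromethyl member's barrier stands at 7.8 kcal/mol and the methoxy member's at 20.2 kcal/mol in a conductor-like polarizable continuum model of acetonitrile; the gap is 12.4 kcal/mol, and the lower barrier is the trifluoromethyl member's.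

With the change of medium the trifluoromethyl member's barrier moves by +0.7 kcal/mol and the methoxy member's by +1.9 kcal/mol; taken as the methoxy member's barrier less the trifluoromethyl member's, the gap is +11.2 kcal/mol in the gas phase and +12.4 kcal/mol in the conductor-like model of acetonitrile, a move of 1.2 kcal/mol.

For the 3,860 pairs counted in this class, which 4,097 reactions make up, the same change of medium moves a barrier by 0.8 kcal/mol in the median and a pair's gap by 0.4 kcal/mol, sizes without sign; eight of ten gaps move by 1.0 kcal/mol or less; the order that is called in the gas phase, in 2,234 pairs, stands in the conductor-like model of acetonitrile in 1,898, is turned round in 3 and is too close to call in 333; this pair is among those counted.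

For a further pair of this class, take the gap in the gas phase as the estimate of the gap in the conductor-like model of acetonitrile, usually to within 1.0 kcal/mol; a single barrier is another matter: its median move, 0.8 kcal/mol, is at least twice the gap's, 0.4 kcal/mol; these numbers are on the change of medium alone, not on how true the continuum model is.

Worked on this pair: a move of 1.2 kcal/mol, beyond the allowance of 1.0 kcal/mol; the pair's order holds: the trifluoromethyl member has the lower barrier in the gas phase and in the conductor-like model of acetonitrile.

How often such an estimate holds was counted on some computed cases of the class; for further cases it may hold less often.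

Outside that comparison, on the same geometries, the more reliable ωB97M-V/def2-TZVP gives gas-phase barriers of 15.1 kcal/mol for the trifluoromethyl member and 25.0 kcal/mol for the methoxy member.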